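`CCC(=O)/[C:4](C)=[S+:2]/[O-:6].C[C:7]#[C:3]Br`

The ring in which the bonds change has five atoms, C4, S2, O6, C7 and C3, and it can be read off the reaction as drawn: `CCC(=O)/[C:4](C)=[S+:2]/[O-:6].C[C:7]#[C:3]Br>>CCC(=O)[C@@:4]1(C)[S:2][O:6][C:7](C)=[C:3]1Br`. As drawn, from left to right, this step is a 1,3-dipolar cycloaddition of a sulfine (a thiocarbonyl oxide) to an alkyne. This sulfine has two forms, and this step starts from the one with the larger group on carbon across from the oxygen; its barrier and reaction energy count from that form alone.

In the sulfine, C4 carries a methyl group and a propanoyl group and is doubly bonded to S2; S2 bears the positive formal charge and O6, bonded to S2, the negative one. In the alkyne `C[C:7]#[C:3]Br`, C3 carries the bromine and C7 the methyl group. Two bonds form, C4-C3 and O6-C7, and these close the ring. C4-S2 drops to a single bond. C3-C7 is a triple bond in the alkyne and a double bond in the product, and the product as drawn has no formal charges on S2 and O6. The optimised transition state is s-trans: the oxygen of the carbonyl group on C4 lies on the side of its bond to C4 away from the double bond C4-S2.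

How high is the saddle point between these two ends? From which starting point is that height counted? How far does the figure move when the geometries stay and the energy method changes, and how far when a continuum medium surrounds the molecules?

The setting, unless another is named: electronic energy, ωB97M-V/def2-TZVP//B3LYP-D3(BJ)/def2-SVP, the gas phase, with a barrier measured from the separated molecules. On that footing the step has a barrier of 23.2 kcal/mol above the separated molecules, in electronic energy at ωB97M-V/def2-TZVP//B3LYP-D3(BJ)/def2-SVP in the gas phase.

The two partners also form a complex on the way to the saddle point, and this minimum is a second starting point. Counted from there, the step has a barrier of 29.6 kcal/mol above the complex of the two partners, in electronic energy at ωB97M-V/def2-TZVP//B3LYP-D3(BJ)/def2-SVP in the gas phase. The gap between the two starting points can also be read at the level of the geometries. Counted from the complex of the two partners the barrier in electronic energy at B3LYP-D3(BJ)/def2-SVP in the gas phase is 9.7 kcal/mol higher than counted from the separated molecules. Keep basis-set superposition in mind: with a double-zeta basis, partners that sit close use each other's basis functions, so the complex and the saddle point both come out a few kcal/mol too low relative to the separated molecules.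

The next question concerns the energy method, with the structures held fixed. In the calculation, the barrier in electronic energy above the separated molecules in the gas phase, always with the saddle point and the minima on both sides as optimised at B3LYP-D3(BJ)/def2-SVP, comes to 13.4 kcal/mol at B3LYP-D3(BJ)/def2-SVP, 17.2 kcal/mol at M06-2X/6-31G(d), 13.9 kcal/mol at PBE0-D3(BJ)/def2-SVP, 27.3 kcal/mol at ωB97X-D/def2-TZVP and 23.2 kcal/mol at ωB97M-V/def2-TZVP. Set against the level of the geometries, from B3LYP-D3(BJ)/def2-SVP to M06-2X/6-31G(d)//B3LYP-D3(BJ)/def2-SVP the barrier, counted from the separated molecules, rises by 3.8 kcal/mol; both barriers are in electronic energy in the gas phase. In the same comparison, from B3LYP-D3(BJ)/def2-SVP to PBE0-D3(BJ)/def2-SVP//B3LYP-D3(BJ)/def2-SVP the barrier, counted from the separated molecules, moves by 0.5 kcal/mol: the two values count as about the same; both barriers are in electronic energy in the gas phase. Likewise, from B3LYP-D3(BJ)/def2-SVP to ωB97X-D/def2-TZVP//B3LYP-D3(BJ)/def2-SVP the barrier, counted from the separated molecules, rises by 13.9 kcal/mol; both barriers are in electronic energy in the gas phase.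

The medium comes last, with two continuum models for each of two solvents. Here the barrier, counted from the separated molecules, rises by 3.1 kcal/mol on the way from the gas phase into a conductor-like polarizable continuum model of acetonitrile, at B3LYP-D3(BJ)/def2-SVP, in electronic energy, and the barrier, counted from the separated molecules, rises by 2.9 kcal/mol on the way from the gas phase into the SMD (solvation model based on density) continuum model of acetonitrile, at B3LYP-D3(BJ)/def2-SVP, in electronic energy. For the second solvent, the barrier, counted from the separated molecules, rises by 1.7 kcal/mol on the way from the gas phase into a conductor-like polarizable continuum model of toluene, at B3LYP-D3(BJ)/def2-SVP, in electronic energy, and the barrier, counted from the separated molecules, rises by 1.9 kcal/mol on the way from the gas phase into the SMD (solvation model based on density) continuum model of toluene, at B3LYP-D3(BJ)/def2-SVP, in electronic energy.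

The path ends at the closed ring `CCC(=O)[C@@]1(C)SOC(C)=C1Br`. The step has a reaction energy that comes to -56.0 kcal/mol between the minima at the two ends of the path, in electronic energy at B3LYP-D3(BJ)/def2-SVP in the gas phase. The step also has a reaction energy that comes to -50.1 kcal/mol between the minima at the two ends of the path, in electronic energy at ωB97M-V/def2-TZVP//B3LYP-D3(BJ)/def2-SVP in the gas phase.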